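What has to happen to the bonds in `C=[C:2]([CH:6]=O)[C:4](=O)[NH:1]N>>C=[C:2]=[C:4]=O.N[NH:1][CH:6]=O`?

Start with the bonds to be made and broken: N1-C6 forms, while C2-C6 and N1-C4 break. The bonds that change in this step: a carbon-nitrogen bond forms, a carbon-carbon bond breaks, a carbon-nitrogen bond breaks and a carbon-carbon single bond becomes a double bond; the members of its class, steps that start from one molecule, drawn from two public data sets and recomputed here, share this pattern. The sorting looks at the changing bonds and at which of them share an atom, at nothing beyond in the molecule; the members hold up to 10 non-hydrogen atoms.

Now look at the molecule that starts the step, which is a hydrazide carrying a formyl group. Its central carbon is C2, which has three carbon neighbours: a methylene end joined by a double bond, the formyl carbon C6 and the carbonyl carbon C4. C6 bears one hydrogen and a doubly bonded oxygen. C4 bears a doubly bonded oxygen and N1, and N1 bears one hydrogen and a terminal amino group. C4 and C6 both stand on C2, so N1 and C6 are three bonds apart as drawn. At the saddle point, N1, C4, C2 and C6 form a ring of four atoms.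

One molecule gives two. In formylhydrazine, the new N1-C6 bond puts the formyl group on N1, where C4 stood in the reactant. The other product is propadienone: C2-C4 rises to a double bond, which gives a chain of three carbons linked by double bonds and ending in the oxygen on C4.

B3LYP-D3(BJ)/def2-SVP, gas phase, for energies, geometries and harmonic frequencies alike; in this class one molecule passes through the saddle point, and both barriers count from the minimum at the reactant end of the path. Zero-point energy is what a molecule's vibrations keep at absolute zero; a barrier takes in its change from starting point to saddle point. The electronic barrier of this step, 64.7 kcal/mol, becomes 62.7 kcal/mol with zero-point energy: the correction amounts to -2.0 kcal/mol. Counted over 387 of the class's steps, the correction has a median of -2.6 kcal/mol; the middle four fifths reach from -3.4 kcal/mol to -1.6 kcal/mol; the step told here lies inside that range. Taking 2.6 kcal/mol off the electronic barrier of each of these steps gave the one with zero-point energy to within 1.0 kcal/mol in at least four cases in five: the margin to keep. What the median correction gives here, 62.1 kcal/mol, misses the computed 62.7 kcal/mol by 0.6 kcal/mol: inside the margin.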